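`C[C@H:9]1[CH:1]=[C:2](C=O)[CH2:7][C:6]1=[O:3]`

Look at C9-C6 and C7-C6 in `C[C@H:9]1[CH:1]=[C:2](C=O)[CH2:7][C:6]1=[O:3]>>C/[CH:9]=[CH:1]/[C:2](C=O)=[CH2:7].[C-:6]#[O+:3]`: these two bonds have to break, and C6 leaves with O3 as carbon monoxide. No bond forms between atoms that were apart. What you get instead are changes of order: C9-C1 and C2-C7 rise to double bonds, C6-O3 rises to a triple bond, and C1-C2 drops to a single bond.

What is the one change in this case? The ring you have just seen carries a formyl group on C2. The second member is `C[C@H:9]1[CH:1]=[C:2](c2cccc(C#N)c2)[CH2:7][C:6]1=[O:3]`, with a 3-cyanophenyl group on that same atom and everything else identical. Where does the group sit relative to the reacting atoms? Right on one of them, as C2 is an atom whose bonds to C7 and C1 both change order. C7 is bonded directly to C2, and C1 stands between C2 and C9.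

You can now put two questions. Does swapping the group touch the barrier? And does it touch C7-C6, the bond next door, or C9-C6 on the other side of C6, or both? For the energies, energies are given in electronic energy at ωB97M-V/def2-TZVP//B3LYP-D3(BJ)/def2-SVP in the gas phase, unless something else is named, and a barrier is counted from the reactant at its lowest located minimum. How high is the step in each case? In the calculation, going from the formyl member to the 3-cyanophenyl member raises the barrier in electronic energy above the reactant at its lowest located minimum at ωB97M-V/def2-TZVP//B3LYP-D3(BJ)/def2-SVP in the gas phase by 1.5 kcal/mol, from 52.9 kcal/mol to 54.4 kcal/mol.

Now for the saddle points themselves, one bond at a time. A word on the terms you will meet: the charges are IAO charges and the bond orders are of Wiberg's kind, in the IAO basis, at B3LYP-D3(BJ)/def2-SVP. Start at C7-C6, the bond beside the group. In the optimised structures, C7-C6 at the transition state of the 3-cyanophenyl member, 2.05 Å, is longer than that bond at the transition state of the formyl member, 1.93 Å. Now go to the other side of C6, where C9-C6 at the transition state of the 3-cyanophenyl member, 2.18 Å, is shorter than that bond at the transition state of the formyl member, 2.36 Å.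

How do the two breaking bonds stand inside one member? Take the formyl case: C9-C6 is further along than C7-C6 at the transition state of the formyl member. For the 3-cyanophenyl case, you have the two distances: C9-C6 at the transition state of the 3-cyanophenyl member, 2.18 Å, is longer than C7-C6, 2.05 Å. Where on the path do these saddle points stand? Here the transition state is central in both members.

What about charge? Begin with C7, the atom that lets go of C6 beside the group: the charge on C7 at the transition state of the formyl member, -0.25 e, is more positive than that at the transition state of the 3-cyanophenyl member, -0.28 e. At the two atoms of the other breaking bond, the two members are about the same in the charge on C9 and the charge on C6, all at the transition state.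

And where does the step end? Both members end in carbon monoxide and a diene, `C=C(C=O)/C=C/C` in the one case and `C=C(/C=C/C)c1cccc(C#N)c1` in the other. At that end of the step, the reaction energy in electronic energy between the separate, relaxed molecules of the two sides at ωB97M-V/def2-TZVP//B3LYP-D3(BJ)/def2-SVP in the gas phase for the formyl member, 24.5 kcal/mol, and that for the 3-cyanophenyl member, 24.3 kcal/mol, are about the same.

Which distance at the transition state goes with the barrier in this pair?

In this pair the lower barrier in electronic energy above the reactant at its lowest located minimum at ωB97M-V/def2-TZVP//B3LYP-D3(BJ)/def2-SVP in the gas phase goes with the shorter C7-C6 distance at the transition state.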